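Which bonds have to be made and broken in `CCC/[CH:3]=[S+:9]/[O-:6].C[C:4]#[C:1]Br>>CCC[C@@H:3]1[S:9][O:6][C:1](Br)=[C:4]1C`, and how high is the barrier of this step?

Two bonds have to be made, C3-C4 and O6-C1. C3-S9 drops to a single bond, and C4-C1 is then a double bond. The step drawn here, read from left to right, is a 1,3-dipolar cycloaddition of a sulfine (a thiocarbonyl oxide) to an alkyne.

Start with the sulfine. C3 carries a propyl group and one hydrogen, and a double bond joins it to S9. S9 bears a formal positive charge. O6, joined to S9 by a single line, bears a formal negative charge. The chain C3, S9, O6 has C3 and O6 as its two ends.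

The alkyne offers two ends as well. C4 carries a methyl group, C1 carries a bromine atom, and the triple bond C4-C1 joins them.

The labels fix the pairing: C3, the carbon with the propyl group, meets C4, the carbon with the methyl group, and O6 meets C1, the carbon with the bromine. At the saddle point the reacting atoms C3, S9, O6, C1 and C4 form a ring of five atoms.

The product is a five-membered ring, closed by the new bonds C3-C4 and O6-C1. S9 and O6 are still joined by a single line, and both have lost their formal charges. C3 is drawn as a stereocentre, bearing the propyl group, one hydrogen, S9 and C4.

Barriers from the separated molecules, in electronic energy, in the gas phase, on geometries optimised at B3LYP-D3(BJ)/def2-SVP. This step's barrier reads 21.8 kcal/mol at B3LYP/def2-SVP and 14.3 kcal/mol at B3LYP-D3(BJ)/def2-SVP, a move by -7.5 kcal/mol. For that change the class's median is -8.9 kcal/mol over 511 steps computed alike; eight of ten lie between -10.6 kcal/mol and -6.8 kcal/mol; this step lies inside that span. For a next step of this class computed alike: add the class's median to the barrier at B3LYP/def2-SVP and allow for 2.1 kcal/mol: so near the sum came to the barrier at B3LYP-D3(BJ)/def2-SVP in eight of ten or more of these steps. Held against this step: the sum, 12.9 kcal/mol, lies 1.4 kcal/mol from the barrier at B3LYP-D3(BJ)/def2-SVP, 14.3 kcal/mol: inside the allowance. A basis as small as def2-SVP describes oxidised sulfur poorly. B3LYP-D3(BJ)/def2-SVP puts this step's barrier too low: on the same geometries ωB97M-V/def2-TZVP gives 23.8 kcal/mol.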